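Start with the bonds that have to be made and broken in `O=[S:7]1(=O)[CH2:8][CH:5]=[CH:1][C:4](c2cccc(Cl)c2)=[CH:9][CH2:10]1>>O=[S:7]=O.Clc1cccc(/[C:4](=[CH:1]/[CH:5]=[CH2:8])[CH:9]=[CH2:10])c1`. C8-S7 and C10-S7 break, and no new bond joins two atoms that stand apart in the reactant. As drawn, from left to right, this step is a cheletropic loss of sulfur dioxide from a 2,7-dihydrothiepine 1,1-dioxide to a hexa-1,3,5-triene whose middle double bond is cis along the chain.

What do you have in the reactant? You have a seven-membered ring of six carbons and one sulfur. S7 bears two oxygens, each drawn with a double bond, and its two ring neighbours are C8 and C10, both methylene carbons with two hydrogens each. Where are the double bonds of the ring? They are C5-C1 and C4-C9, and the single bond C1-C4 stands between them. C8 is attached to C5, and C10 is attached to C9. What else sits on the ring? C4 carries a phenyl ring with a chlorine meta to the bond to C4, which leaves C4 as the one ring carbon without hydrogen, while C5, C1 and C9 bear one hydrogen each.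

And what do you get on the right-hand side? You get two molecules. One is sulfur dioxide, where S7 now bears its two oxygens and no carbon. The other is an open chain of six carbons with C8 and C10 as its methylene ends. In that chain C8-C5, C1-C4 and C9-C10 each rise to a double bond, and C5-C1 and C4-C9 each drop to a single bond.

Electronic energies in the gas phase, barriers from the reactant at its lowest located minimum; both levels on geometries from B3LYP-D3(BJ)/def2-SVP. +2.8 kcal/mol: by so much this step's barrier moves from M06-2X/def2-TZVP, 34.5 kcal/mol, to ωB97M-V/def2-TZVP, 37.3 kcal/mol. For that change the class's median is +2.7 kcal/mol over 109 steps computed alike; eight of ten lie between +2.5 kcal/mol and +3.0 kcal/mol; this step lies inside that span. For a next step computed alike expect the barrier at ωB97M-V/def2-TZVP within 0.3 kcal/mol of its barrier at M06-2X/def2-TZVP plus the class's median: in the class itself that held for eight of ten or more of the steps. For this step the sum of 34.5 kcal/mol and the median is 37.2 kcal/mol; the barrier at ωB97M-V/def2-TZVP is 37.3 kcal/mol, 0.1 kcal/mol away, within the allowance; without the median the distance is 2.8 kcal/mol. This step is one of the 109 steps counted.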